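`C[C:2](=[O:4])[C:5](c1ccncc1)=[C:1]=[O:3].C[CH:8]=[O:6]`

Two bonds have to form in this step, O4-C8 and C1-O6, and the reaction as drawn is `C[C:2](=[O:4])[C:5](c1ccncc1)=[C:1]=[O:3].C[CH:8]=[O:6]>>C[C:2]1=[C:5](c2ccncc2)[C:1](=[O:3])[O:6][C@H:8](C)[O:4]1`. As drawn, from left to right, this step is a [4+2] cycloaddition of an alpha-oxoketene with a carbonyl compound to a 1,3-dioxin-4-one. Every atom of the two reactants stands in the product, and no molecule is lost. Of the drawn double bonds, C2-O4, C5-C1 and C8-O6 each drop to a single bond, while C2-C5 rises to a double bond. O4, the ketone oxygen of `C[C:2](=[O:4])[C:5](=[C:1]=[O:3])c1ccncc1`, ends up bonded to C8, the aldehyde carbon of `C[CH:8]=[O:6]`. O6, the aldehyde oxygen, ends up bonded to C1, the ketene carbon. The new ring holds six atoms, in the sequence O4, C2, C5, C1, O6, C8. The pyridine ring remains on C5, O3 remains on C1 outside the new ring, and methyl groups stand on C2 and C8.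

The saddle point and the minima on both sides were optimised at B3LYP-D3(BJ)/def2-SVP; each other level named below is a single point on those geometries. How high does this saddle point lie, and how much does the number depend on the starting point and on the level?

What follows is electronic energy at B3LYP-D3(BJ)/def2-SVP in the gas phase wherever nothing else is named, with each barrier counted from the separated molecules. The geometry's own level yields a 0.9 kcal/mol barrier in electronic energy above the separated molecules at B3LYP-D3(BJ)/def2-SVP in the gas phase. The second starting point brings a 9.2 kcal/mol barrier in electronic energy above the complex of the two partners at B3LYP-D3(BJ)/def2-SVP in the gas phase. Counted from the complex of the two partners the barrier in electronic energy at B3LYP-D3(BJ)/def2-SVP in the gas phase is 8.3 kcal/mol higher than counted from the separated molecules. The depth of the complex is no sharp number here: in a double-zeta basis close partners borrow each other's basis functions, and that lowers both the complex and the transition state by a few kcal/mol against the separated molecules.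

What do the single points give for the same saddle point? The first brings a 4.2 kcal/mol barrier in electronic energy above the separated molecules at B3LYP-D3(BJ)/def2-TZVP//B3LYP-D3(BJ)/def2-SVP in the gas phase. The second brings a 5.0 kcal/mol barrier in electronic energy above the separated molecules at M06-2X/6-311+G(d,p)//B3LYP-D3(BJ)/def2-SVP in the gas phase.

Now the whole step, from the separated reactants to the product. The geometry's own level yields a reaction energy in electronic energy between the separate, relaxed molecules of the two sides at B3LYP-D3(BJ)/def2-SVP in the gas phase that comes to -35.5 kcal/mol. The first single point brings a reaction energy in electronic energy between the separate, relaxed molecules of the two sides at B3LYP-D3(BJ)/def2-TZVP//B3LYP-D3(BJ)/def2-SVP in the gas phase that comes to -28.0 kcal/mol. The second brings a reaction energy in electronic energy between the separate, relaxed molecules of the two sides at M06-2X/6-311+G(d,p)//B3LYP-D3(BJ)/def2-SVP in the gas phase that comes to -35.9 kcal/mol.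

How large is each shift of the barrier against the geometry's own level? For the first single point, going from B3LYP-D3(BJ)/def2-SVP to B3LYP-D3(BJ)/def2-TZVP//B3LYP-D3(BJ)/def2-SVP, in electronic energy in the gas phase, raises the barrier, counted from the separated molecules, by 3.4 kcal/mol. For the second, going from B3LYP-D3(BJ)/def2-SVP to M06-2X/6-311+G(d,p)//B3LYP-D3(BJ)/def2-SVP, in electronic energy in the gas phase, raises the barrier, counted from the separated molecules, by 4.1 kcal/mol.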